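How far can the median of a class stand in for one of its members? Let us test that question on one ring opening, and you begin, as you must, with the drawing.

The reactant is `C[C:1]1(O)[NH:8][C:9](=O)[CH2:7]1`. You see a ring of four atoms: C1, N8, C9 and C7. C1 carries a methyl group and a hydroxyl group, C9 carries the doubly bonded oxygen, C7 is a methylene, and N8 bears one hydrogen. The products are `[H]/[N:8]=[C:1](\C)O` and `O=[C:9]=[CH2:7]`. Which bonds must go? C1-C7 breaks and N8-C9 breaks, two opposite sides of the ring. What becomes of the two sides that stay? C1-N8 rises to a double bond, and C7-C9 rises to a double bond. One molecule becomes two, and the reacting atoms form a ring of four atoms at the transition state.

Now step back from this molecule. By what is it grouped with other reactions?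

What makes these reactions one class: C1-C7 and N8-C9 break, and C7-C9 and C1-N8 change their bond order; one reactant molecule; the RGD1 data set, computed anew at B3LYP-D3(BJ)/def2-SVP. Nothing else is shared by rule. The numbers of the class are counted over the 40 reactions of this class from the RGD1 data set that we have computed anew, each with a path of our own that joins its two ends.

Before you hear a single energy you need the convention: the level is ωB97M-V/def2-TZVP//B3LYP-D3(BJ)/def2-SVP in the gas phase and the energies are given in electronic energy, unless something else is named; a barrier is counted from the minimum at the reactant end of the path. With that settled, the count over those reactions yields a median barrier of the class of 51.0 kcal/mol in electronic energy above the minimum at the reactant end of the path. That number is the anchor: it is a median, and it is not this reaction's barrier. Where does the bottom end of the spread lie? There you find a 10th-percentile barrier of the class of 37.8 kcal/mol.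

What does the card say for our ring when our ring is kept out of the count? Here the class card's estimate of 50.1 kcal/mol for the barrier in electronic energy above the minimum at the reactant end of the path at ωB97M-V/def2-TZVP//B3LYP-D3(BJ)/def2-SVP in the gas phase, made without this reaction, came out 3.3 kcal/mol too low. How good is such an estimate over the whole set? Leaving members out gives a mean absolute error of 11.5 kcal/mol for the card's own estimate of the barrier in electronic energy (the median of the other members), each member left out in turn. And how often does it land close? In that same test, for 5% of the members the left-out estimate lies within two kcal/mol of the calculated barrier.

Now turn to the molecule itself. Its own saddle point stands at a barrier of 53.4 kcal/mol in electronic energy above the minimum at the reactant end of the path at ωB97M-V/def2-TZVP//B3LYP-D3(BJ)/def2-SVP in the gas phase. And where do the two fragments end up against the ring? The path ends with a reaction energy of 21.1 kcal/mol in electronic energy between the minima at the two ends of the path at ωB97M-V/def2-TZVP//B3LYP-D3(BJ)/def2-SVP in the gas phase.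

The lengths remain. What do the two breaking bonds look like across the set? For one of them the count has a median C1-C7 length of 1.87 Å at the transition states of the class and a 90th-percentile C1-C7 length of 2.57 Å. For the other bond it has a 10th-percentile N8-C9 length of 1.61 Å. What did the card propose for our case? For the carbon-carbon side, the class card's estimate of 1.85 Å for C1-C7 at the transition state, made without this reaction, came out 0.72 Å too short. For the side at nitrogen, the class card's estimate of 2.26 Å for N8-C9 at the transition state, made without this reaction, came out 0.65 Å too long. The optimised saddle point of this reaction has 2.57 Å for C1-C7 and 1.61 Å for N8-C9 at the transition state. To speak of progress along a bond you need one more convention: bond orders are Wiberg bond orders in the IAO basis, at B3LYP-D3(BJ)/def2-SVP. Which of the two breaking bonds has come further? By that measure, C1-C7 is further along than N8-C9 at the transition state. And where along the path does the saddle point lie? Here the transition state is central.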